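What could the forecaster see? The structures, the bonds that change, the level, the medium and the question asked. What could it not see? Any number of the calculation. I start from the same place. The step as drawn is `CC(C)/[CH:9]=[S+:7]/[O-:5].C[C:3](C)=[CH:4]C(F)F>>CC(C)[C@H:9]1[S:7][O:5][C:3](C)(C)[C@H:4]1C(F)F`. The step drawn here, read from left to right, is a 1,3-dipolar cycloaddition of a sulfine (a thiocarbonyl oxide) to an alkene. Partner A is `CC(C)/[CH:9]=[S+:7]/[O-:5]`, which bears O5, S7 and C9, and partner B is `C[C:3](C)=[CH:4]C(F)F`, which bears C3 and C4.

I read the drawing atom by atom. C9 carries an isopropyl group and one hydrogen. C9 is double-bonded to S7. S7 bears the formal plus charge, and the O5 attached to it bears the formal minus charge. That settles partner A. In partner B a double bond joins C3 and C4. C3 carries two methyl groups. C4 carries one hydrogen and the difluoromethyl group.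

Now the product. Two new bonds appear in it: C9-C4 forms and O5-C3 forms. C9-S7 drops to a single bond. C4-C3 drops to a single bond. The ring runs C9, S7, O5, C3, C4 and back to C9, a ring of five atoms. The isopropyl group stays on C9. The two methyl groups stay on C3. The difluoromethyl group stays on C4. That much I can commit to from the drawing alone.

I turn to the forecaster's reasoning. The forecaster judged sulfines to be only moderately reactive dipoles. It reasoned that the difluoromethyl group would slow the addition compared with a simple alkyl alkene. From those two thoughts the forecaster guessed a figure for the barrier above the encounter complex. The forecaster expected C9-C4 to form ahead of O5-C3. It expected C4 to be the easier end to reach. It reasoned that C3 with its two methyl groups would resist early bonding. The forecaster guessed a length for each bond at the transition state, with O5-C3 the longer one. It pictured one bond well developed and the other loose. It concluded that the transition state would be central.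

Now the calculation, one item at a time. I begin with the shape of the path. The path has a single stage. The saddle point on it has a single imaginary frequency of 384i cm-1. I look at that mode. C9-C4 makes up 54% of the stretching of the two forming bonds in the imaginary mode, and O5-C3 makes up 46% of the stretching of the two forming bonds in the imaginary mode. At the transition state the reacting atoms form a ring of five atoms, in the endo arrangement.

Energy comes next, and I fix the convention for it. Barriers are counted from the complex of the two partners; unless something else is named they are given in free energy (harmonic, 1 M), in the gas phase, at ωB97M-V/def2-TZVP//B3LYP-D3(BJ)/def2-SVP. Each partner must distort to reach the saddle point, and then the two interact. I write that balance down. The 13.4 kcal/mol of electronic energy to distort partner A, the 9.6 kcal/mol of electronic energy to distort partner B and the electronic interaction energy of -19.4 kcal/mol between them add up to the barrier of 3.6 kcal/mol in electronic energy above the separated molecules at B3LYP-D3(BJ)/def2-SVP in the gas phase. Now the climb from the complex of the two partners. The calculation gives a 27.0 kcal/mol barrier in free energy (harmonic, 1 M) above the complex of the two partners at ωB97M-V/def2-TZVP//B3LYP-D3(BJ)/def2-SVP in the gas phase. The blind forecast of 27.0 kcal/mol for the barrier in free energy (harmonic, 1 M) above the complex of the two partners at ωB97M-V/def2-TZVP//B3LYP-D3(BJ)/def2-SVP in the gas phase came out exactly right, which counts as a hit. The whole step carries a reaction energy of -18.5 kcal/mol in free energy (harmonic, 1 M) between the minima at the two ends of the path at ωB97M-V/def2-TZVP//B3LYP-D3(BJ)/def2-SVP in the gas phase.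

Then the geometry, starting with the carbon-carbon bond. The optimised structure has a C9-C4 distance of 2.25 Å at the transition state. The forecast of 2.20 Å for C9-C4 came out 0.05 Å too short, which counts as a hit. The path closes this bond to a C9-C4 distance of 1.56 Å at the product end of the path. I move on to the carbon-oxygen bond. The saddle point shows an O5-C3 distance of 2.18 Å at the transition state. The forecast of 2.52 Å for O5-C3 came out 0.34 Å too long. Ring closure leaves an O5-C3 distance of 1.44 Å at the product end of the path.

I leave the lengths and go to the orbitals. Partner A has the HOMO of partner A at -6.7 eV at B3LYP-D3(BJ)/def2-SVP and the LUMO of partner A at -1.9 eV at B3LYP-D3(BJ)/def2-SVP. Partner B has the HOMO of partner B at -7.3 eV at B3LYP-D3(BJ)/def2-SVP and the LUMO of partner B at -0.3 eV at B3LYP-D3(BJ)/def2-SVP. Which pair of orbitals stands closest? The gap from the HOMO of partner B to the LUMO of partner A at B3LYP-D3(BJ)/def2-SVP, 5.4 eV, is smaller than the gap from the HOMO of partner A to the LUMO of partner B at B3LYP-D3(BJ)/def2-SVP, 6.4 eV.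

Electrons come next, and I fix what the words mean. The bond orders are of Wiberg's kind, in the IAO basis and the charges are IAO charges, at B3LYP-D3(BJ)/def2-SVP. Where does the charge go? Partner B has given up 0.08 e of charge at the transition state, and partner A has taken up 0.08 e of charge at the transition state.

Now the bonds themselves. The new ones show C9-C4 with a bond order of 0.38 at the transition state and O5-C3 with a bond order of 0.29. The old ones show C9-S7 with a bond order of 1.32, C4-C3 with a bond order of 1.44 and S7-O5 with a bond order of 1.13. One question remains. How far have the new bonds come? C9-C4 stands at 38% of its change in bond order, and O5-C3 stands at 31% of its change in bond order. On average the two forming bonds stand at 35% of their change in bond order. The blind forecast that the transition state would be central does not hold: the saddle point is early.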